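Student: My notes quote several different barriers for this one cycloaddition; what does each number refer to?

Tutor: Let us begin with the molecules as drawn. The first partner, `C=C[C:4]#[N+:3][O-:7]`, carries a vinyl group on C4; N3 bears a formal positive charge and O7 a formal negative one. The second partner, `CO/[CH:9]=[CH:8]/[N+](=O)[O-]`, is an alkene with a methoxy group on C9 and a nitro group on C8, set trans across the double bond. In the product `C=C[C:4]1=[N:3][O:7][C@@H:9](OC)[C@@H:8]1[N+](=O)[O-]` C4-C8 forms and O7-C9 forms. C4-N3 drops to a double bond, and C8-C9 drops to a single bond. The reacting atoms C4, N3, O7, C9 and C8 form a ring of five atoms at the transition state.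

There is one saddle point, then. How high does it lie, and above what? That question needs a convention: energies are given in electronic energy at ωB97M-V/def2-TZVP//B3LYP-D3(BJ)/def2-SVP in the gas phase, unless something else is named, and a barrier is counted from the separated molecules. With this convention the calculation gives a barrier of 11.7 kcal/mol in electronic energy above the separated molecules at ωB97M-V/def2-TZVP//B3LYP-D3(BJ)/def2-SVP in the gas phase.

Now the starting point of the count. The two partners can meet in a complex on the way to the saddle point, and the count may begin there as well. From that zero the same saddle point shows a barrier of 18.8 kcal/mol in electronic energy above the complex of the two partners at ωB97M-V/def2-TZVP//B3LYP-D3(BJ)/def2-SVP in the gas phase. How far apart do the two zeros lie at the level of the geometry itself? There, counted from the complex of the two partners the barrier in electronic energy at B3LYP-D3(BJ)/def2-SVP in the gas phase is 9.7 kcal/mol higher than counted from the separated molecules. Keep basis-set superposition in mind: with a double-zeta basis, partners that sit close use each other's basis functions, so the complex and the saddle point both come out a few kcal/mol too low relative to the separated molecules.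

Next, the level of theory. What does each method make of the same geometries? Set side by side, on the geometries optimised at B3LYP-D3(BJ)/def2-SVP, the saddle point's and those of the minima on both sides, the barrier in electronic energy above the separated molecules in the gas phase comes to 7.0 kcal/mol at B3LYP-D3(BJ)/def2-SVP, 7.5 kcal/mol at PBE0-D3(BJ)/def2-SVP, 14.7 kcal/mol at ωB97X-D/def2-TZVP and 11.7 kcal/mol at ωB97M-V/def2-TZVP. Two of these can be held against the geometry's own level. For one of them, going from B3LYP-D3(BJ)/def2-SVP to PBE0-D3(BJ)/def2-SVP//B3LYP-D3(BJ)/def2-SVP, in electronic energy in the gas phase, moves the barrier, counted from the separated molecules, by 0.5 kcal/mol, which counts as about the same. For the other, going from B3LYP-D3(BJ)/def2-SVP to ωB97X-D/def2-TZVP//B3LYP-D3(BJ)/def2-SVP, in electronic energy in the gas phase, raises the barrier, counted from the separated molecules, by 7.7 kcal/mol.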